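Notes on this pair, starting from the drawings. The 3-nitrophenyl member is `O=[N+]([O-])c1cccc(/[C:10]([CH:5]=[CH2:3])=[CH:4]/[CH:1]=[CH:11]\[CH3:6])c1` and the ethoxycarbonyl member is `CCOC(=O)/[C:10]([CH:5]=[CH2:3])=[CH:4]/[CH:1]=[CH:11]\[CH3:6]`. In both, C10 carries the varied group and is also bonded to C5, whose partner C3 is a methylene end. From C10 the other arm runs through C4, C1 and C11 to the methyl carbon C6, which bears H6.

The step as drawn for the aryl member is `O=[N+]([O-])c1cccc(/[C:10]([CH:5]=[CH2:3])=[CH:4]/[CH:1]=[CH:11]\[CH3:6])c1>>O=[N+]([O-])c1cccc([C:10](=[CH:5]/[CH3:3])/[CH:4]=[CH:1]\[CH:11]=[CH2:6])c1`, and the ester member has the same reacting atoms. H6-C6 breaks and H6-C3 forms. C6-C11, C1-C4 and C10-C5 rise to double bonds, while C11-C1, C4-C10 and C5-C3 drop to single bonds. The varied group therefore sits on an atom that makes or breaks no bond to hydrogen: C10 is two bonds from C3 and four from C6.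

The forecaster expected the carbon chain to carry partial negative character at the transition state, with a share of it on C10. It reasoned that the ester carbonyl would take up that charge directly. The forecaster argued that a meta nitro group could not relay its pull onto C10, and that the ring would lose some of its conjugation with the chain in a twisted transition state. It expected the ethoxycarbonyl member to reach its transition state more easily. It reasoned that the gap would be limited since the bonds would form and break elsewhere.

Barriers are counted from the reactant at its lowest located minimum; unless something else is named they are given in electronic energy, in the gas phase, at ωB97M-V/def2-TZVP//B3LYP-D3(BJ)/def2-SVP. The blind forecast that the ethoxycarbonyl member would have the lower barrier holds: the barrier in electronic energy above the reactant at its lowest located minimum at ωB97M-V/def2-TZVP//B3LYP-D3(BJ)/def2-SVP in the gas phase for the 3-nitrophenyl member, 27.6 kcal/mol, is higher than that for the ethoxycarbonyl member, 25.8 kcal/mol. As to the size of the gap, the blind forecast of 2.0 kcal/mol for the gap by which the ethoxycarbonyl member would lie below the other, both barriers taken in electronic energy above the reactant at its lowest located minimum at ωB97M-V/def2-TZVP//B3LYP-D3(BJ)/def2-SVP in the gas phase, came out 0.2 kcal/mol too large, which counts as a hit. Stated directly, the barrier in electronic energy above the reactant at its lowest located minimum at ωB97M-V/def2-TZVP//B3LYP-D3(BJ)/def2-SVP in the gas phase of the 3-nitrophenyl member lies 1.8 kcal/mol above that of the ethoxycarbonyl member.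

Now the two transition states, beginning with the bonds to H6. Charges are IAO charges and bond orders are Wiberg bond orders in the IAO basis, at B3LYP-D3(BJ)/def2-SVP. H6-C6 and H6-C3 are about equally far along at the transition state of the ethoxycarbonyl member, and H6-C6 and H6-C3 are about equally far along at the transition state of the 3-nitrophenyl member. As for its place along the path, the transition state is central in both members. Setting the members side by side, the two members are about the same in the share of its change in bond order that H6-C3 has made, the share of its change in bond order that H6-C6 has made, the charge on H6, the charge on C6 and the charge on C3, all at the transition state.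

At the product end of the step, the reaction energy in electronic energy between the separate, relaxed molecules of the two sides at ωB97M-V/def2-TZVP//B3LYP-D3(BJ)/def2-SVP in the gas phase for the 3-nitrophenyl member, 0.7 kcal/mol, is higher than that for the ethoxycarbonyl member, -2.1 kcal/mol. Last comes the pair from the geometry optimisation, where the barrier in electronic energy above the reactant at its lowest located minimum at B3LYP-D3(BJ)/def2-SVP in the gas phase for the ethoxycarbonyl member, 20.7 kcal/mol, and that for the 3-nitrophenyl member, 21.6 kcal/mol, are about the same.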